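Study notes, one step, read forward from the structures: `C1CC([C:1]([CH2:6][C:3](=[O:2])[O-:7])=[O:4])C1>>[O:2]=[C:3]=[O:7].C1CC([C:1](=[CH2:6])[O-:4])C1`.

The forecaster thought the ketone at C1, next to the breaking bond, was the feature to watch. As drawn, from left to right, this step is a loss of carbon dioxide from a beta-keto carboxylate.

Read the drawing carefully before anything else. The reactant `[O:2]=[C:3]([O-:7])[CH2:6][C:1](=[O:4])C1CCC1` has a carboxylate carbon, C3, which carries O2 and O7, and the formal negative charge is drawn on O7. C3 is joined to the methylene carbon C6. C6 is joined to the ketone carbon C1, which carries O4 and the ring. The ring of `[O:2]=[C:3]([O-:7])[CH2:6][C:1](=[O:4])C1CCC1` has four carbons, and nothing in the drawing touches them: the same ring stands on the right-hand side. One bond is drawn as breaking, C3-C6. C6-C1 rises to a double bond and C1-O4 drops to a single bond, which puts the formal negative charge on O4. O7-C3 rises to a double bond. The right-hand side is therefore two molecules, `O=C=O` and `C=C([O-])C1CCC1`.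

Now the reasoning from the structures alone. The forecaster reasoned that the electrons of the stretching C3-C6 bond would flow into the forming C6-C1 double bond and onto O4. It reasoned that the ketone would make the barrier much lower than for a simple alkyl carboxylate. The forecaster judged the ring a weak alkyl donor that should raise the barrier slightly. The forecaster assumed the ring's effect would stay small, in the mistaken belief that it is not bonded directly to the reacting atoms; in fact it is bonded to one of them, C1. The forecaster reasoned that the solvent continuum would stabilise the concentrated charge on the two carboxylate oxygens better than the spread-out charge of the transition state, and that this penalty would add to the barrier. The forecaster reasoned its way from these terms to one figure for the barrier.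

For the transition state, the forecaster expected C3-C6 to be stretched well beyond its equilibrium value. The forecaster pictured O2 and O7 swinging toward a straight line about C3, with much of the charge already on O4. The forecaster reasoned that the carbon dioxide would still be unfinished at that point, and that the transition state would be central.

Now to the calculation, and the convention for everything below: what follows is free energy (harmonic, 1 M) at ωB97M-V/def2-TZVP on geometries from B3LYP-D3(BJ)/ma-def2-SVP (with p functions on hydrogen) in a conductor-like polarizable continuum model of water, with each barrier counted from the reactant at its lowest located minimum, wherever nothing else is named; the geometries were optimised in that medium too.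

One thing about the medium comes ahead of the free energies: going from the gas phase to a conductor-like polarizable continuum model of water at B3LYP-D3(BJ)/ma-def2-SVP (with p functions on hydrogen), both on the geometries optimised in a conductor-like polarizable continuum model of water, in electronic energy, raises the barrier, counted from the reactant at its lowest located minimum, by 9.3 kcal/mol.

Next, the height of the climb, which I want across the functionals. Level after level on the same structures (the saddle point and the minima on both sides, from B3LYP-D3(BJ)/ma-def2-SVP (with p functions on hydrogen)), the barrier in free energy (harmonic, 1 M) above the reactant at its lowest located minimum in a conductor-like polarizable continuum model of water reads 23.3 kcal/mol at B3LYP-D3(BJ)/ma-def2-SVP (with p functions on hydrogen), 19.0 kcal/mol at B3LYP-D3(BJ)/def2-TZVP, 21.9 kcal/mol at M06-2X/def2-TZVP, 22.4 kcal/mol at ωB97X-D/def2-TZVP and 22.2 kcal/mol at ωB97M-V/def2-TZVP. The blind forecast of 24.0 kcal/mol for the barrier in free energy (harmonic, 1 M) above the reactant at its lowest located minimum at ωB97M-V/def2-TZVP//B3LYP-D3(BJ)/ma-def2-SVP (with p functions on hydrogen) in a conductor-like polarizable continuum model of water came out 1.8 kcal/mol too high, which counts as a hit.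

The other end of the step comes next, with a reaction energy of 15.4 kcal/mol between the separate, relaxed molecules of the two sides, in free energy (harmonic, 1 M) at ωB97M-V/def2-TZVP//B3LYP-D3(BJ)/ma-def2-SVP (with p functions on hydrogen) in a conductor-like polarizable continuum model of water.

Now the geometry of the one bond drawn as breaking. The optimised structures have C3-C6 at 1.56 Å at the reactant end of the path and C3-C6 at 2.58 Å at the transition state. For that distance, the forecast of 2.10 Å for C3-C6 came out 0.48 Å too short.

To get at the electrons I need a definition: the charges are IAO charges and the bond orders are of Wiberg's kind, in the IAO basis, at B3LYP-D3(BJ)/ma-def2-SVP (with p functions on hydrogen).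

The saddle point carries a bond order of 0.13 for C3-C6 at the transition state, beside a bond order of 1.50 for C6-C1 and a bond order of 1.39 for C1-O4. On the two bonds to C3 the calculation has a bond order of 1.85 for O7-C3 and a bond order of 1.85 for O2-C3.

Charges only mean something in pairs, so I take each atom at both points. For C3 the pair is 0.52 e on C3 at the reactant end of the path and 0.67 e on C3 at the transition state. For C6 the pair is -0.37 e on C6 at the reactant end of the path and -0.55 e on C6 at the transition state.

What remains is the shape of the route and the position of the saddle point on it. The path has a single stage. How far has the breaking bond come at the top? C3-C6 stands at 87% of its change in bond order at the transition state. On the position along the path, the blind forecast that the transition state would be central does not hold: the transition state is late.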